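The drawn reaction is `O=C(CCc1n2c(nn1)S[CH2:1][C:9](Cl)=N2)c1nc2c(cccc2)[nH]1.O=C1[N:8]([O:6])C(=O)c2c1cccc2>>c12ccccc1nc(C(CCc1nnc3n1N=[C:9]([CH:1]S3)Cl)=O)[nH]2.[OH:6][N:8]1C(=O)c2ccccc2C1=O`. The substrate holds a six-membered ring with sulfur, C1 and C9 in it. C1 is a methylene carbon bonded to sulfur and to C9, and C9 bears chlorine and a double bond to nitrogen. The phthalimide oxyl carries its radical oxygen O6 on N8. Across the arrow, the C1-H1 bond breaks and the H1-O6 bond forms.

In kind, the step is a hydrogen atom transfer to the phthalimide N-oxyl radical.

How high should the barrier be, and how should the transition state look? The forecaster had the structures, the bonds that change, the method and what was asked, but no number. The forecaster reasoned that a radical at C1 would be stabilised from both sides. The sulfur lone pair should donate into the singly occupied orbital, and the carbon-nitrogen double bond should spread the spin onto nitrogen. The forecaster concluded that the C1-H1 bond would be much weaker than an ordinary one.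

The abstracting oxygen was thought to be electrophilic. The forecaster judged that polar help would be only moderate, since the sulfur-bearing carbon should supply electron density while the imine and chlorine should pull the other way. Full delocalisation of the radical should develop late, and the ring would have to flatten around C1. The forecaster argued that this would keep the barrier from falling too far. The forecaster assumed a real intrinsic barrier, with a reorganisation cost in the transfer between carbon and oxygen. Free energy should add to the electronic barrier, since soft modes would be lost. The forecaster pictured a near symmetric transition state, with C1-H1 a shade shorter than H1-O6.

Now the calculation. Both geometries and energies come from OrbMol v2, a neural network potential. The potential aims to copy ωB97M-V with def2-TZVPD. Electronic energies were corrected by a small network trained on like steps at the potential's target DFT level. Gas-phase free energy (low modes treated after Grimme, at 298 K and 1 atm) is meant, counted from the two partners' complex.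

What does the step come to in energy? For the whole step the calculation yields a reaction energy of -4.3 kcal/mol, between the minima at either end, where the products lie together as one complex. The transition state carries a barrier of 20.3 kcal/mol. The blind forecast of 12.0 kcal/mol for the barrier lies 8.3 kcal/mol under the calculated value. The start is one located arrangement of the partners, in one conformer, which need not be the lowest.

What of the bonds beside the transferring hydrogen? The ring shows C9-C1 of length 1.50 Å at the path's start, a C9-C1 distance of 1.47 Å at the saddle point and a C9-C1 distance of 1.39 Å at the end of the path. The oxyl side has N8-O6 measuring 1.25 Å at the reactant end, an N8-O6 distance of 1.32 Å at the saddle and an N8-O6 distance of 1.36 Å at the path's end.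

That leaves the two bonds to H1. On the carbon side the optimised structures have C1-H1 measuring 1.09 Å at the path's reactant end and a C1-H1 distance of 1.29 Å in the transition structure. The guess of 1.27 Å for C1-H1 is 0.02 Å shorter than the calculated value.

The oxygen side shows H1-O6 at 0.99 Å at the end of the path and an H1-O6 distance of 1.27 Å in the transition structure. The guess of 1.29 Å for H1-O6 is 0.02 Å longer than the calculated value. A hydrogen bond that is not drawn joins the former H1 to a carbonyl oxygen at the end. Not drawn is a hydrogen bond at the transition state and at the end, from a hydrogen on nitrogen that stays on its atom to a carbonyl oxygen (two bonds from N8). The correction enters the electronic energy only, and the thermal terms are the potential's own.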